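`C[Si](C)(C)[C@@H:8]1[C:2](=O)[CH:6]=[C:3]1C1CC1>>C[Si](C)(C)/[CH:8]=[C:3](\C1CC1)[CH:6]=[C:2]=O`

`C[Si](C)(C)[C@@H:8]1[C:2](=O)[CH:6]=[C:3]1C(F)F>>C[Si](C)(C)/[CH:8]=[C:3](\C(F)F)[CH:6]=[C:2]=O`

One class holds both reactions shown: taken from left to right as drawn, either one is an electrocyclic ring opening of a cyclobutenone to a vinylketene.

The cyclopropyl member and the difluoromethyl member share their frame: each left-hand side is a cyclobutenone, a four-membered carbon ring with one carbonyl group, and each right-hand side is an open-chain vinylketene. In the ring, C2 carries the carbonyl oxygen, C8 carries a trimethylsilyl group and a hydrogen, C6 carries a hydrogen, and C6 and C3 are joined by a double bond. The same bonds change in both reactions. C2-C8 breaks, and this opens the ring. C3-C8 rises to a double bond, which makes C8 the silyl-bearing end of a carbon-carbon double bond. C6-C3 drops to a single bond. C2-C6 rises to a double bond, leaving C2 doubly bonded to both C6 and its oxygen. The open chain on the right-hand side runs from C8 through C3 and C6 to C2 and on to the oxygen. The one group that is changed is the substituent on C3: a cyclopropyl group in the cyclopropyl member, a difluoromethyl group in the difluoromethyl member. On both sides of each reaction this group stands directly on C3, an atom whose bonds change.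

In the solvent model no structure is relaxed again: reactants and products stand as optimised in the gas phase; both reaction energies are defined alike: the difference between the reactant and the product, each at its lowest located minimum, with the left-hand side subtracted; two reaction energies within 1.0 kcal/mol of each other are too close to call; otherwise the more negative one is named as the lower; neither the kind of energy nor the level changes: each number is an electronic reaction energy at B3LYP-D3(BJ)/def2-SVP. Taken in the gas phase, the reaction energy is 1.8 kcal/mol in the cyclopropyl member's case and -3.1 kcal/mol in the difluoromethyl member's: the difluoromethyl member is lower in reaction energy by 4.9 kcal/mol. In a conductor-like polarizable continuum model of acetonitrile the reaction energy of the cyclopropyl member is 4.5 kcal/mol and that of the difluoromethyl member -1.8 kcal/mol, so that the difluoromethyl member lies 6.3 kcal/mol lower. The difference, the difluoromethyl member's reaction energy less the cyclopropyl member's, is what a formal exchange would cost or give: the difluoromethyl member's reaction forwards together with the cyclopropyl member's backwards. The shifts from the gas phase to the conductor-like model of acetonitrile are +2.7 kcal/mol (the cyclopropyl member) and +1.3 kcal/mol (the difluoromethyl member); the difference reads -4.9 kcal/mol in the gas phase and -6.3 kcal/mol in the conductor-like model of acetonitrile and so changes by 1.4 kcal/mol. Within the class (275 counted pairs from 256 reactions), one reaction energy shifts by 1.8 kcal/mol and a pair's difference by 0.5 kcal/mol (median sizes); in eight pairs out of ten the difference changes by 1.0 kcal/mol at most; 198 pairs can be ranked in the gas phase, and in the conductor-like model of acetonitrile the ranking is unchanged in 184, reversed in none and lost, as too close, in 14; this pair was itself counted. Looking ahead to the next pair of this class, carry the difference in the gas phase over unchanged; eight times out of ten the difference in the conductor-like model of acetonitrile lies within 1.0 kcal/mol of that; the lower member stays the lower in 184 of 198 pairs that can be ranked; one reaction energy alone shifts by 1.8 kcal/mol in the median, at least double the 0.5 kcal/mol of a difference; the counts compare one setting with the other and give no verdict on the continuum model. Held against that rule, this pair's difference changes by 1.4 kcal/mol, outside the rule's 1.0 kcal/mol; the ranking is the same both times: the difluoromethyl member lies lower in the gas phase and in the conductor-like model of acetonitrile.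

How often such an estimate holds was counted on some computed cases of the class; for further cases it may hold less often.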